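Which bonds have to be made and which broken in `COC(=O)Cc1cc[n:5]cc1.C[C:2](=[O:3])[O:8][OH:9]>>COC(=O)Cc1cc[n+:5]([O-:9])cc1.C[C:2]([OH:3])=[O:8]`?

As drawn, from left to right, this step is an oxidation of a pyridine at nitrogen to its N-oxide by a peracid.

Two bonds form, N5-O9 and H9-O3. Two bonds break, O9-H9 and O9-O8. The left side holds two neutral molecules. The first is methyl pyridylacetate: a six-membered ring of five carbons and the nitrogen N5, with a methylene group on the ring carbon opposite N5 and the methyl ester group on that methylene. N5 carries no substituent and no formal charge, and each ring carbon beside it bears a hydrogen atom. The second molecule is peracetic acid. Its carbon C2 bears a methyl group, is doubly bonded to O3 and singly bonded to O8; O8 is bonded to O9, and O9 bears H9. O3 has no hydrogen on this side.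

The right side also holds two molecules. In the first, N5 bears O9, with a formal positive charge on N5 and a formal negative charge on O9. O9 has no other partner, and this molecule is neutral overall. The second is acetic acid, in which O3 bears the former H9 and O8 is bonded to C2 alone. H9 passes from O9 to O3, and O9 passes from O8 to N5. At C2, the C2-O3 bond drops to a single bond and the O8-C2 bond rises to a double bond.

Reaction energies are differences between the separate, relaxed molecules of the two sides; both levels are run on one set of geometries, from B3LYP-D3(BJ)/def2-SVP; all energies are electronic energies in the gas phase. The reaction energy of this step is -25.7 kcal/mol at B3LYP-D3(BJ)/def2-SVP, -21.3 kcal/mol at ωB97M-V/def2-TZVP: the reaction energy shifts by +4.4 kcal/mol. In this class, with 58 steps counted, shifts run from +3.8 kcal/mol to +5.0 kcal/mol in eight cases of ten, with a median of +4.1 kcal/mol; among those counted, this step lies inside that span. With a further step of this class in hand, its reaction energy at B3LYP-D3(BJ)/def2-SVP plus 4.1 kcal/mol stands for the one at ωB97M-V/def2-TZVP, allowing 0.9 kcal/mol, as far as that span reaches from the median; it is the shift's spread that the margin measures: how near either level comes to the true value is another matter. On this step: -25.7 kcal/mol plus 4.1 kcal/mol gives -21.6 kcal/mol; the value computed at ωB97M-V/def2-TZVP is -21.3 kcal/mol, 0.3 kcal/mol away, inside the margin; the rule aside, 4.4 kcal/mol separates the value at B3LYP-D3(BJ)/def2-SVP from the value at ωB97M-V/def2-TZVP.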